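The bonds to be made and broken can be read off the reaction `C[N:3]=[N+:4]=[N-:5].CC(=O)N(C)[C:2](C)=[CH2:7]>>CC(=O)N(C)[C@@:2]1(C)[N:3](C)[N:4]=[N:5][CH2:7]1`. Two bonds form: N3-C2 and N5-C7. N3 is the azide nitrogen that carries a methyl group, and C2 is the alkene carbon that carries a methyl group and the amide nitrogen. N5 is the terminal nitrogen of the azide, and C7 is the methylene end of the alkene. No bond is drawn as breaking outright, yet two double bonds are given up: C2-C7 drops to a single bond, and N3-N4 drops to a single bond. In the product, C2, N3, N4, N5 and C7 are linked in a ring. As drawn, from left to right, this step is a 1,3-dipolar cycloaddition of an azide to an alkene.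

At the saddle point the reacting atoms form a ring of five atoms. This saddle point and the minima on both sides were optimised at B3LYP-D3(BJ)/def2-SVP, and every other level enters as a single point on those structures. How high does the saddle point stand above the separated molecules at the level of the optimisation? What barrier do the single-point levels assign to it, and what reaction energy do they assign to the step? How large is each shift against the level of the optimisation?

What follows is electronic energy at B3LYP-D3(BJ)/def2-SVP in the gas phase, with each barrier counted from the separated molecules, wherever nothing else is named. The calculation arrives at a barrier of 15.9 kcal/mol above the separated molecules, in electronic energy at B3LYP-D3(BJ)/def2-SVP in the gas phase. A single point on the saddle point and the minima yields a barrier of 21.6 kcal/mol above the separated molecules, in electronic energy at M06-2X/6-311+G(d,p)//B3LYP-D3(BJ)/def2-SVP in the gas phase. The remaining level assigns this saddle point a barrier of 22.9 kcal/mol above the separated molecules, in electronic energy at ωB97M-V/def2-TZVP//B3LYP-D3(BJ)/def2-SVP in the gas phase.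

Now the other end of the path, the product. The step comes with a -26.2 kcal/mol reaction energy between the separate, relaxed molecules of the two sides, in electronic energy at B3LYP-D3(BJ)/def2-SVP in the gas phase. Single points on the minima return a -30.9 kcal/mol reaction energy between the separate, relaxed molecules of the two sides, in electronic energy at M06-2X/6-311+G(d,p)//B3LYP-D3(BJ)/def2-SVP in the gas phase. The last of the three levels returns a -30.0 kcal/mol reaction energy between the separate, relaxed molecules of the two sides, in electronic energy at ωB97M-V/def2-TZVP//B3LYP-D3(BJ)/def2-SVP in the gas phase.

What remains is the size of each shift in the barrier, taken in the same order of levels. Going from B3LYP-D3(BJ)/def2-SVP to M06-2X/6-311+G(d,p)//B3LYP-D3(BJ)/def2-SVP, in electronic energy in the gas phase, raises the barrier, counted from the separated molecules, by 5.7 kcal/mol. For the other single-point level, going from B3LYP-D3(BJ)/def2-SVP to ωB97M-V/def2-TZVP//B3LYP-D3(BJ)/def2-SVP, in electronic energy in the gas phase, raises the barrier, counted from the separated molecules, by 7.0 kcal/mol.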